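The ring of atoms in which the bonds change is the first thing to find in `CC(C)/[CH:5]=[S+:6]/[O-:8].c1coc([CH:7]=[CH2:4])n1>>CC(C)[C@@H:5]1[S:6][O:8][C@@H:7](c2ncco2)[CH2:4]1`. At the transition state the reacting atoms form a ring of five atoms, C5, S6, O8, C7 and C4, and the shape is exo.

What does each reactant bring to that ring? `CC(C)/[CH:5]=[S+:6]/[O-:8]` brings three of the atoms. C5 carries an isopropyl group and one hydrogen, and it is drawn doubly bonded to S6. S6 bears a formal positive charge, and O8, attached to it by a single bond, bears a formal negative charge. The chain of three atoms therefore has C5 at one end and O8 at the other. `[CH2:4]=[CH:7]c1ncco1` brings the other two atoms. Its vinyl group stands on the oxazole ring, at the carbon between the ring oxygen and the ring nitrogen. C7 is the vinyl carbon joined to that ring, and C4 is the methylene end, doubly bonded to C7.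

Which bonds must change? Two bonds form, each joining one reactant to the other: C5-C4 and O8-C7. C5-S6 drops to a single bond, and C4-C7 drops to a single bond. S6-O8 is drawn as a single bond on both sides of the arrow. The formal charges on S6 and O8 are absent from the drawn product.

What does the product look like? `CC(C)[C@H:5]1[CH2:4][C@H:7](c2ncco2)[O:8][S:6]1` holds C5, S6, O8, C7 and C4 in one ring, with sulfur and oxygen next to each other. The isopropyl group stays on C5 and the oxazole ring stays on C7, so the methylene carbon C4 stands between the two substituted ring carbons. C5 and C7 are both drawn as stereocentres, each with one hydrogen. The oxazole ring is drawn alike on both sides of the arrow.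

How high is the barrier of this step?

Energies are electronic, at B3LYP-D3(BJ)/def2-SVP; the barrier is counted from the complex of the two partners; each number in a solvent rests on single points at the gas-phase geometries and is set against the gas phase; 0.5 kcal/mol or less counts as about the same. The calculation gives a barrier of 12.8 kcal/mol in the gas phase.

In the conductor-like model acetonitrile lowers the barrier by 0.1 kcal/mol and toluene lowers it by 0.1 kcal/mol: both count as about the same as in the gas phase. In SMD acetonitrile lowers the barrier by 0.6 kcal/mol and toluene lowers it by 0.3 kcal/mol: the second counts as about the same as in the gas phase. Which of the two continuum models is used, the conductor-like one or SMD, moves the barrier by no more than 0.5 kcal/mol for either solvent.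

The charges are IAO charges. The labelled atoms are C5, S6 and O8 of the sulfur-bearing reactant and C7 and C4 of the vinyl group; at them C5-C4 and O8-C7 form, C5-S6 drops to a single bond and C4-C7 drops to a single bond. At the transition state the labelled atoms bear 0.38 e less charge, signs aside, than at the reactant end of the path. Take 100 steps computed alike whose labelled atoms bear over 0.10 e less charge, signs aside, at the transition state: acetonitrile in the conductor-like model lowers the barrier in 31 of them, leaves it about the same in 35 and raises it in 34; this step is among the 35 with about the same barrier; in SMD acetonitrile lowers this step's barrier. On the same geometries the more reliable ωB97M-V/def2-TZVP gives this step a gas-phase barrier of 21.2 kcal/mol.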